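`C/[N+:4]([CH2-:7])=[CH:2]/c1ccc(F)cc1.FC(F)(F)[C:1]#[CH:9]`

You asked: as the group on C1 changes from member to member, which other quantity changes along with the barrier?

In the reaction as drawn for the trifluoromethyl member, `C/[N+:4]([CH2-:7])=[CH:2]/c1ccc(F)cc1.FC(F)(F)[C:1]#[CH:9]>>C[N:4]1[CH2:7][C:1](C(F)(F)F)=[CH:9][C@@H:2]1c1ccc(F)cc1`, two bonds have to be made, C2-C9 and C7-C1, and none has to be broken outright: every pair of atoms joined on the left stays joined on the right. Among the old bonds, C2-N4 drops to a single bond, and C9-C1 is drawn triple on the left and double on the right. Walk round the product and you meet C2, N4, C7, C1 and C9 in turn, a ring of five atoms as drawn, with the double bond between C1 and C9. At the transition state the reacting atoms form a ring of five atoms as well, in all four members.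

Now look at the two partners one at a time. One of them is shared by all four members: `[CH2-:7]/[N+:4](C)=[CH:2]\c1ccc(F)cc1`. Read along it. C7 is a methylene end with a formal negative charge. N4 bears the formal positive charge and a methyl group. C2 is joined to N4 by a double bond and bears one hydrogen and the benzene ring with its fluorine. The chain C7, N4, C2 has two ends, and these are the carbons that take up the new bonds.

The other partner carries the variation. In the trifluoromethyl member it is `[CH:9]#[C:1]C(F)(F)F`, in the chloro member `[CH:9]#[C:1]Cl`, in the bromo member `[CH:9]#[C:1]Br` and in the methylthio member `[CH:9]#[C:1]SC`. Each has a triple bond between C1 and C9, C9 bears a hydrogen, and C1 bears the group that varies. That group stands directly on a reacting atom: C1 is the carbon that gets joined to C7, and in the product the group stays on C1, on the double bond of the ring.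

As drawn, the members fall into three groups by the atom that links the varied group to C1. The chloro and bromo members have a halogen atom there, with nothing further attached to it. The methylthio member has a sulfur atom that carries a methyl group. The trifluoromethyl member has a carbon atom that carries three fluorine atoms. The ring size at the transition state, the atoms that react and the bonds that form are shared by all four.

Three questions are open at this point. How high is each barrier? What is the reaction energy of each member? And what are the distances C2-C9 and C7-C1 at each transition state?

Energies come in now, and with them one convention: unless the sentence names something else, read every energy as electronic energy at ωB97M-V/def2-TZVP on geometries from B3LYP-D3(BJ)/def2-SVP in the gas phase and every barrier as measured from the separated molecules. The calculation places the four transition states, in rising order of the barrier in electronic energy above the separated molecules at ωB97M-V/def2-TZVP//B3LYP-D3(BJ)/def2-SVP in the gas phase: the trifluoromethyl member, -4.8 kcal/mol; the methylthio member, -1.6 kcal/mol; the bromo member, 0.5 kcal/mol, and the chloro member, 1.2 kcal/mol, about the same. Across the four members it finds a range of 6.0 kcal/mol between the lowest and the highest value of the barrier in electronic energy above the separated molecules at ωB97M-V/def2-TZVP//B3LYP-D3(BJ)/def2-SVP in the gas phase in the series.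

Lay a second quantity beside that order: the reaction energy, which compares the product ring with the two separate partners. For the four reactions the computed values run, in rising order of the reaction energy in electronic energy between the separate, relaxed molecules of the two sides at ωB97M-V/def2-TZVP//B3LYP-D3(BJ)/def2-SVP in the gas phase: the trifluoromethyl member, -94.1 kcal/mol, and the chloro member, -93.7 kcal/mol, and the bromo member, -93.1 kcal/mol, about the same; the methylthio member, -88.6 kcal/mol.

The next quantity belongs to the transition state itself, and it needs one definition: by bond order is meant the Wiberg bond order in the IAO basis, at B3LYP-D3(BJ)/def2-SVP. Measured that way, how far has each new bond come at the transition state? The transition state is early in all four members. Begin with the member whose linking atom is a carbon. C2-C9 has covered 14% of the way to its product bond order at the transition state of the trifluoromethyl member, and C7-C1 has covered 15% of the way to its product bond order. C7-C1 and C2-C9 are about equally far along at the transition state of the trifluoromethyl member.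

Turn to the chloro member. C2-C9 has covered 15% of the way to its product bond order at the transition state of the chloro member, and C7-C1 has covered 20% of the way to its product bond order. The bromo member stands beside it in the drawing. C2-C9 has covered 14% of the way to its product bond order at the transition state of the bromo member, and C7-C1 has covered 19% of the way to its product bond order. For these two halogen members, C7-C1 and C2-C9 are about equally far along at the transition state of the chloro member, and C7-C1 and C2-C9 are about equally far along at the transition state of the bromo member.

The member with sulfur on C1 comes next. C2-C9 has covered 20% of the way to its product bond order at the transition state of the methylthio member, and C7-C1 has covered 18% of the way to its product bond order. C2-C9 and C7-C1 are about equally far along at the transition state of the methylthio member.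

Bond order is one measure of progress, and the plain distance between the bonding atoms is another. In the optimised structures, in rising order of the length of C2-C9 at the transition state: the methylthio member, 2.44 Å; the trifluoromethyl member, 2.59 Å; the chloro member, 2.63 Å, and the bromo member, 2.64 Å, about the same. Does the C2-C9 distance at the transition state go along with the barrier?

Among the four members, in four of the five pairs that differ in both, the lower barrier in electronic energy above the separated molecules at ωB97M-V/def2-TZVP//B3LYP-D3(BJ)/def2-SVP in the gas phase goes with the shorter C2-C9 distance at the transition state, in the other one with the longer.

Now the C7-C1 distance, member by member. The optimised structures have C7-C1 at 2.51 Å at the transition state of the trifluoromethyl member and C7-C1 at 2.43 Å at the transition state of the chloro member. Beside them stand C7-C1 at 2.46 Å at the transition state of the bromo member and C7-C1 at 2.49 Å at the transition state of the methylthio member. Does this distance go along with the barrier?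

Among the four members, in every pair that differs in both, the lower barrier in electronic energy above the separated molecules at ωB97M-V/def2-TZVP//B3LYP-D3(BJ)/def2-SVP in the gas phase goes with the longer C7-C1 distance at the transition state; in two further pairs the barrier differs though that distance does not.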